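The question is what this step makes and breaks, and where it stands within its class. The alkyne `C[Si](C)(C)OC[C:8]#[CH:2]` ends in C2, which bears one hydrogen, and its inner carbon C8 bears a methylene group whose oxygen carries a trimethylsilyl group. The sulfenic acid `C[S:6][OH:9]` has S6 bonded to a methyl group and to O9, and O9 bears H9. The product side holds one molecule, `C[Si](C)(C)OC[C:8](=[CH2:2])[S@@:6](C)=[O:9]`. As drawn, from left to right, this step is a syn addition of a sulfenic acid to an alkyne over five centres, giving the vinyl sulfoxide. Two bonds form: C2-H9 and C8-S6. O9-H9 breaks, and H9 passes from O9 to C2. C2 carries two hydrogens in the product, the former H9 among them, and is a methylene end. The partners of C8 in the product are C2, S6 and the methylene group bearing the silyl ether oxygen. The triple bond between C2 and C8 of the alkyne is drawn double in the product. The sulfur-oxygen bond, single in the acid, is drawn double in the sulfoxide, and O9 has S6 as its one partner there. S6 has three partners in the product, its methyl group, O9 and C8, and is drawn as a stereocentre. By reaction energy is meant the difference between the separate, relaxed molecules of the two sides; only the level of the energy changes: the geometries are those of B3LYP-D3(BJ)/def2-SVP; electronic energies in the gas phase are used throughout. At B3LYP-D3(BJ)/def2-SVP this step's reaction energy is -30.1 kcal/mol; at ωB97M-V/def2-TZVP it is -32.4 kcal/mol: the reaction energy shifts by -2.3 kcal/mol. Within the class, over 289 counted steps, the median shift is -4.4 kcal/mol, with eight of ten between -5.1 kcal/mol and -2.8 kcal/mol; among those counted, this step lies over that span. For a further step in this class, its reaction energy at B3LYP-D3(BJ)/def2-SVP less 4.4 kcal/mol stands for the one at ωB97M-V/def2-TZVP; the margin is 1.6 kcal/mol, as far as that span reaches from the median; the margin is on the shift between the two levels alone, not on how accurate either level is. This step by the rule: -30.1 kcal/mol less 4.4 kcal/mol comes to -34.5 kcal/mol; the calculation at ωB97M-V/def2-TZVP has -32.4 kcal/mol, a gap of 2.1 kcal/mol, outside the margin.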